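`COc1cccc([C:9]#[C:8][CH2:5][N+:6](C)(C)[O-:4])c1`

C9-O4 has to be made and C5-N6 has to be broken, and you can read both off the reaction as drawn: `COc1cccc([C:9]#[C:8][CH2:5][N+:6](C)(C)[O-:4])c1>>COc1cccc([C:9](=[C:8]=[CH2:5])[O:4][N:6](C)C)c1`. As drawn, from left to right, this step is a [2,3] shift of propargylamine N-oxides to O-allenyl hydroxylamines.

Look at the left-hand side with me. What do you have there? You have a benzene ring carrying a methoxy group and, meta to it, a carbon-carbon triple bond between C9 and C8. C9 is the alkyne carbon attached to the ring, and C8 is its partner, which carries the methylene carbon C5. From C5 you step to N6. What does N6 bear? It has four substituents: C5, two methyl groups and O4. N6 carries a formal positive charge and O4 a formal negative charge, on neighbouring atoms of one neutral molecule.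

Where does O4 end up? Trace the chain from O4 through N6, C5 and C8, and you arrive at C9, the ring end of the triple bond. C9-O4 forms there, and C5-N6 breaks at the other end of the chain.

And what is new on the right-hand side? C8-C5 rises to a double bond, and C9-C8, a triple bond in the reactant, is a double bond in the product, which gives you an allene with C8 at its centre. C5 is a terminal methylene, C9 bears the ring and O4, and O4 bridges C9 and N6. Both formal charges are gone.

Harmonic frequencies, geometries and energies all come from B3LYP-D3(BJ)/def2-SVP; an ideal gas, 1 atm, 298.15 K; both barriers are heights above the reactant at its lowest located minimum; throughout this class one molecule passes through the saddle point. From electronic to Gibbs free energy a barrier adds three changes: zero-point energy, thermal enthalpy, and entropy times minus the temperature. The electronic barrier of this step, 12.8 kcal/mol, becomes 11.8 kcal/mol in free energy: the correction amounts to -1.0 kcal/mol. -1.8 kcal/mol is the median correction over 36 of the class's steps, and -2.1 kcal/mol to -0.8 kcal/mol holds four in five of them; the step told here lies inside that range. For a further step of the class: its electronic barrier less 1.8 kcal/mol, margin 1.0 kcal/mol: enough in at least four of five counted steps. Applied here the rule yields 11.0 kcal/mol, the calculation 11.8 kcal/mol; that leaves 0.8 kcal/mol, which is inside the margin. On the same geometries the more reliable ωB97M-V/def2-TZVP gives this step an electronic barrier of 22.8 kcal/mol.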